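I start with what is drawn. One partner is `N[CH:8]=[O:9]`: C8 carries an amino group and a double bond to O9. The other is `N/[CH:5]=[CH:6]\N`: C5 and C6 share a double bond, and each carries an amino group. The product is `N[C@H:8]1[O:9][C@H:5](N)[CH:6]1N`. I count its ring: C8, O9, C5, C6, four atoms, one of them oxygen.

Now the bonds. C8-C6 forms. O9-C5 forms. C6-C5 drops to a single bond. C8-O9 drops to a single bond. That makes two new bonds, and both double bonds are given up in the same step.

What would one expect from the drawing alone? The forecaster reasoned that a symmetric closure of two double bonds into a four-membered ring is unfavourable, so that the path should be polar and uneven. The forecaster reasoned that the amino groups make C6 a nucleophile and that C8 would be the place it attacks. It expected positive charge to build on C5 beside its amino group, and it expected negative charge to collect on O9. The closure of O9 onto C5 should then come easily, as a second stage with no saddle of its own. The forecaster thought that ring formation and charge separation would both cost energy, and it expected the amino groups to soften that cost. The forecaster judged that bond making and charge build-up would both be partial at the saddle, so that the saddle should lie midway.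

I fix my terms before I walk the path. For the bonds, by bond order is meant the Wiberg bond order in the IAO basis. For the energies, barriers are counted from the complex of the two partners; unless something else is named they are given in electronic energy, in the gas phase, at B3LYP-D3(BJ)/def2-SVP.

I go to the top of the climb and look at the two new contacts side by side. The calculation finds that 44% into the stretch of the path in which the bonds change, the electronic energy at B3LYP-D3(BJ)/def2-SVP in the gas phase stands at 48.6 kcal/mol above the complex of the two partners; C8-C6 is 1.65 Å long (bond order 0.76), O9-C5 is 2.38 Å long (0.20). On the sequence: the blind forecast that C8-C6 would change before O9-C5 along the path holds: along the path O9-C5 lags behind C8-C6. On where the saddle lies: the forecast that the transition state would be central holds: judged by how far the bond changes have come, the transition state is central.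

How high is that top? The calculation gives a barrier of 48.6 kcal/mol in electronic energy above the complex of the two partners at B3LYP-D3(BJ)/def2-SVP in the gas phase. Beside it stands a barrier of 44.3 kcal/mol in electronic energy above the complex of the two partners at ωB97M-V/def2-TZVP//B3LYP-D3(BJ)/def2-SVP in the gas phase. On the height: the blind forecast of 32.0 kcal/mol for the barrier in electronic energy above the complex of the two partners at B3LYP-D3(BJ)/def2-SVP in the gas phase came out 16.6 kcal/mol too low.

Next I move toward the product end. There I want to see the oxygen contact and the energy that remains. The calculation finds that 98% into the stretch of the path in which the bonds change, the electronic energy at B3LYP-D3(BJ)/def2-SVP in the gas phase stands at 25.4 kcal/mol above the complex of the two partners; C8-C6 is 1.52 Å long (bond order 0.97), O9-C5 is 1.60 Å long (0.78).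

One question is left: does the path show one event or two? On the shape: the blind forecast that the path would run in two stages does not hold: the path runs in one stage.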